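`c1(cc(C#N)c[c:7]c1OC[CH:5]=[CH2:8])CNc1cc(C#C)ccc1`

Student: How high is the barrier when the radical carbon C7 bonds to C8 of its own allyl group?

Tutor: Start with the drawing: `c1(cc(C#N)c[c:7]c1OC[CH:5]=[CH2:8])CNc1cc(C#C)ccc1>>N(c1cccc(C#C)c1)Cc1c2[c:7]([CH2:8][CH:5]CO2)cc(c1)C#N`. C7 is the ring carbon that carries the radical. One neighbouring ring carbon bears the oxygen, and that oxygen carries the allyl group, with C8 as its terminal methylene carbon. A cyano group sits meta to C7. Between the structures, C7-C8 forms, C5-C8 falls to a single bond, and the radical sits on C5 in the product. The change drawn is an attack of an aryl radical on an allyl group that makes a six-membered ring.

The forecaster reasoned that the aryl radical would be highly reactive and unstabilized. It expected a strong carbon-carbon bond to replace a pi bond, so the step should be strongly exothermic. The transition state should then be early, with a long forming bond and a lightly distorted alkene. The forecaster judged the tether to be the main cost, since C7 would have to reach C8 along an obtuse approach angle. The forecaster thought the cyano and aminomethyl groups would have only small polar effects. It reasoned that freezing the rotations of the allyl chain should add a further cost in free energy.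

Now, how long are the two bonds in the saddle structure? The computation gives C7-C8 measuring 2.32 Å in the transition structure and C5-C8 at 1.34 Å at the transition state. The forecast of 2.27 Å for C7-C8 turned out 0.05 Å too short. For reference, the drawn double bond comes with C5-C8 at 1.32 Å in the path's first minimum. The new ring carries C7-C8 at 1.51 Å at the product end of the path and C5-C8 at 1.48 Å at the end of the path.

How high is the climb? The measure is gas-phase free energy (1 atm, 298 K, low modes after Grimme), from the path's first minimum. Geometries and energies stem from the neural network potential OrbMol v2. For this closure the computation returns a barrier of 8.1 kcal/mol. The blind guess of 8.5 kcal/mol for the barrier turned out 0.4 kcal/mol too high. The step as a whole carries a -37.4 kcal/mol reaction energy, between the two end minima. A single starting conformer stands behind the barrier. The potential was fitted to ωB97M-V/def2-TZVPD.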